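Drawn as `c1c[cH:2][n:7][n:8][cH:3]1.C[C:4]#[C:5]C=O>>C[c:4]1[cH:3]cc[cH:2][c:5]1C=O.[N:8]#[N:7]`, the step has to make C3-C4 and C2-C5 and has to break C3-N8 and N7-C2. The step drawn here, read from left to right, is a Diels-Alder reaction of a triazine or pyridazine with an alkyne in which dinitrogen leaves in the same kinetic step. From the saddle point the path followed at this level leads down to the aromatic ring and dinitrogen and passes the bicyclic adduct's geometry without stopping at a minimum. On the left stands pyridazine, `c1c[cH:2][n:7][n:8][cH:3]1`, a six-membered ring of four carbons and two nitrogens. The nitrogens are N7 and N8, neighbours in the ring; N7 is bonded to C2 and N8 to C3, and C2 and C3 each carry one hydrogen. The remaining two ring carbons, each with one hydrogen, join C3 to C2. Its partner `C[C:4]#[C:5]C=O` is a four-carbon alkyne whose triple bond is C4-C5. C4 carries a methyl group and C5 an aldehyde group. Two molecules stand on the right. One is dinitrogen, `[N:8]#[N:7]`, made of N8 and N7, which are joined by a triple bond and bonded to no carbon. The other is ortho-methylbenzaldehyde, `C[c:4]1[cH:3]cc[cH:2][c:5]1C=O`, with a six-membered carbon ring. Round that ring the atoms run C4, C3, the two unlabelled carbons, C2 and C5, and C5 is bonded back to C4. Reaction energies are differences between the separate, relaxed molecules of the two sides; electronic energies in the gas phase are used throughout; one set of geometries, optimised at B3LYP-D3(BJ)/def2-SVP, serves both levels. At B3LYP/def2-SVP this step's reaction energy is -95.9 kcal/mol; at B3LYP-D3(BJ)/def2-SVP it is -100.1 kcal/mol; that is a shift of -4.2 kcal/mol. Among the 156 steps counted for this class, shifts run from -5.6 kcal/mol to -2.8 kcal/mol in eight cases of ten, with a median of -3.9 kcal/mol; this step is among those counted and lies inside that span. On a further step of the class, the class's rule gives that step's reaction energy at B3LYP-D3(BJ)/def2-SVP as the one at B3LYP/def2-SVP less 3.9 kcal/mol; 1.7 kcal/mol is the margin, that span's farthest reach from its median; that margin is on the change of level alone. On this step: -95.9 kcal/mol less 3.9 kcal/mol gives -99.8 kcal/mol, against -100.1 kcal/mol at B3LYP-D3(BJ)/def2-SVP, 0.3 kcal/mol away, inside the margin.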